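`C=CC[N+:2](=[CH2:4])[O-:5].C[C:6](C=O)=[CH2:3]`

Five atoms carry the change at the saddle point: C4, N2 and O5 of `C=CC[N+](=C)[O-]`, and C6 and C3 of `C=C(C)C=O`. The reacting atoms form a ring there, in an exo arrangement with the aldehyde partner s-trans. Written with labels, the step is `C=CC[N+:2](=[CH2:4])[O-:5].C[C:6](C=O)=[CH2:3]>>C=CC[N:2]1[CH2:4][C@:6](C)(C=O)[CH2:3][O:5]1`. In the first molecule N2 bears a formal positive charge and O5 a formal negative one, and C4 is a methylene end joined to N2 by a double bond. In the second molecule C6 bears the methyl group and the aldehyde group, and C3 is its methylene end. Two bonds form: C4-C6 closes between carbon atoms, and O5-C3 closes between oxygen and carbon. C4-N2 drops to a single bond, and C6-C3 drops to a single bond as well. The product `C=CC[N:2]1[CH2:4][C@:6](C)(C=O)[CH2:3][O:5]1` is a saturated heterocycle in which neither N2 nor O5 bears a formal charge.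

How high is the saddle point above the two molecules, and what does the ring closure return? A convention comes before any energy: barriers are counted from the separated molecules; unless something else is named they are given in electronic energy, in the gas phase, at B3LYP-D3(BJ)/def2-SVP. The saddle point and the minima on both sides were optimised at B3LYP-D3(BJ)/def2-SVP, and every other level is a single point on those structures. The optimising level itself yields a barrier in electronic energy above the separated molecules at B3LYP-D3(BJ)/def2-SVP in the gas phase that comes to 7.1 kcal/mol. For the whole step it yields a reaction energy in electronic energy between the separate, relaxed molecules of the two sides at B3LYP-D3(BJ)/def2-SVP in the gas phase that comes to -25.1 kcal/mol.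

How does the number for this one saddle point differ among the other levels? The nearest in name gives a barrier in electronic energy above the separated molecules at B3LYP/def2-SVP//B3LYP-D3(BJ)/def2-SVP in the gas phase that comes to 15.3 kcal/mol. As a difference, set against B3LYP-D3(BJ)/def2-SVP, B3LYP/def2-SVP//B3LYP-D3(BJ)/def2-SVP raises the barrier, counted from the separated molecules, by 8.2 kcal/mol, both in electronic energy in the gas phase. Next in the series stands a barrier in electronic energy above the separated molecules at PBE0-D3(BJ)/def2-SVP//B3LYP-D3(BJ)/def2-SVP in the gas phase that comes to 5.1 kcal/mol. Here set against B3LYP-D3(BJ)/def2-SVP, PBE0-D3(BJ)/def2-SVP//B3LYP-D3(BJ)/def2-SVP lowers the barrier, counted from the separated molecules, by 1.9 kcal/mol, both in electronic energy in the gas phase. The same series continues with a barrier in electronic energy above the separated molecules at PBE0-D3(BJ)/def2-TZVP//B3LYP-D3(BJ)/def2-SVP in the gas phase that comes to 9.4 kcal/mol. For that entry, set against B3LYP-D3(BJ)/def2-SVP, PBE0-D3(BJ)/def2-TZVP//B3LYP-D3(BJ)/def2-SVP raises the barrier, counted from the separated molecules, by 2.4 kcal/mol, both in electronic energy in the gas phase. The two remaining levels share a name in part, and for one of them set against B3LYP-D3(BJ)/def2-SVP, ωB97X-D/6-311+G(d,p)//B3LYP-D3(BJ)/def2-SVP raises the barrier, counted from the separated molecules, by 5.1 kcal/mol, both in electronic energy in the gas phase. For the other, set against B3LYP-D3(BJ)/def2-SVP, ωB97X-D/def2-TZVP//B3LYP-D3(BJ)/def2-SVP raises the barrier, counted from the separated molecules, by 6.8 kcal/mol, both in electronic energy in the gas phase.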